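`C[C@@H:3]1[CH:6]=[C:7](C(F)(F)F)[CH2:5][C:2]1=[O:8]`

The carbonyl carbon C2 of `C[C@@H:3]1[CH:6]=[C:7](C(F)(F)F)[CH2:5][C:2]1=[O:8]` has two ring neighbours: C3, which carries a methyl group, and the methylene carbon C5. C6 and C7 share the ring double bond, and the trifluoromethyl group stands on C7. The ring has five members. The step as drawn is `C[C@@H:3]1[CH:6]=[C:7](C(F)(F)F)[CH2:5][C:2]1=[O:8]>>C/[CH:3]=[CH:6]\[C:7](C(F)(F)F)=[CH2:5].[C-:2]#[O+:8]`. The step drawn here, read from left to right, is a cheletropic loss of carbon monoxide from a cyclic ketone to a diene. C3-C2 and C5-C2 break, and C2 departs with O8 as carbon monoxide. C3-C6 and C7-C5 rise to double bonds, C6-C7 drops to a single bond, and the drawn C2-O8 double bond becomes a triple bond.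

From these structures the forecaster reasoned that the loss of the fragment was thermally allowed. It reasoned that two carbon-carbon bonds would still have to be largely broken at the saddle point, with the diene only partly formed there, and it expected that cost to set the height of the barrier. The forecaster expected the effects of the methyl and trifluoromethyl groups to roughly cancel. The forecaster reasoned that two carbon-carbon bonds would be traded for diene conjugation, one extra pi bond and the strong triple bond of carbon monoxide. It expected the reaction to be uphill in electronic energy, with the cis methyl of the diene costing a little extra.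

The level is ωB97M-V/def2-TZVP//B3LYP-D3(BJ)/def2-SVP in the gas phase and the energies are given in electronic energy, unless something else is named; a barrier is counted from the reactant at its lowest located minimum. The calculation gives a barrier of 59.4 kcal/mol in electronic energy above the reactant at its lowest located minimum at ωB97M-V/def2-TZVP//B3LYP-D3(BJ)/def2-SVP in the gas phase. The blind forecast of 48.0 kcal/mol for the barrier in electronic energy above the reactant at its lowest located minimum at ωB97M-V/def2-TZVP//B3LYP-D3(BJ)/def2-SVP in the gas phase was 11.4 kcal/mol too low.

Zero-point energy is the energy of vibration that a molecule retains in its lowest vibrational state. Including it gives a barrier of 56.8 kcal/mol in electronic energy with zero-point energy above the reactant at its lowest located minimum at ωB97M-V/def2-TZVP//B3LYP-D3(BJ)/def2-SVP in the gas phase. Seen as a shift, going from electronic energy to electronic energy with zero-point energy at B3LYP-D3(BJ)/def2-SVP in the gas phase lowers the barrier, counted from the reactant at its lowest located minimum, by 2.6 kcal/mol. Next comes a barrier of 57.3 kcal/mol in enthalpy above the reactant at its lowest located minimum at ωB97M-V/def2-TZVP//B3LYP-D3(BJ)/def2-SVP in the gas phase. Beyond that stands a barrier of 55.6 kcal/mol in free energy (harmonic, 1 atm) above the reactant at its lowest located minimum at ωB97M-V/def2-TZVP//B3LYP-D3(BJ)/def2-SVP in the gas phase. As a shift of its own, going from electronic energy to free energy (harmonic, 1 atm) at B3LYP-D3(BJ)/def2-SVP in the gas phase lowers the barrier, counted from the reactant at its lowest located minimum, by 3.8 kcal/mol. Treating the low modes after Grimme gives a barrier of 56.1 kcal/mol in free energy (low modes after Grimme, 1 atm) above the reactant at its lowest located minimum at ωB97M-V/def2-TZVP//B3LYP-D3(BJ)/def2-SVP in the gas phase. Changing the standard state brings a barrier of 55.6 kcal/mol in free energy (harmonic, 1 M) above the reactant at its lowest located minimum at ωB97M-V/def2-TZVP//B3LYP-D3(BJ)/def2-SVP in the gas phase, and with the Grimme treatment a barrier of 56.1 kcal/mol in free energy (low modes after Grimme, 1 M) above the reactant at its lowest located minimum at ωB97M-V/def2-TZVP//B3LYP-D3(BJ)/def2-SVP in the gas phase.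

The geometries can stay as they are while the method changes: with the saddle point and the minima on both sides kept as optimised at B3LYP-D3(BJ)/def2-SVP, the barrier in electronic energy above the reactant at its lowest located minimum in the gas phase comes to 56.6 kcal/mol at B3LYP-D3(BJ)/def2-SVP, 56.2 kcal/mol at B3LYP/6-31G(d), 58.4 kcal/mol at M06-2X/6-31G(d), 60.4 kcal/mol at PBE0-D3(BJ)/def2-TZVP and 59.4 kcal/mol at ωB97M-V/def2-TZVP. Taken one at a time, going from B3LYP-D3(BJ)/def2-SVP to B3LYP/6-31G(d)//B3LYP-D3(BJ)/def2-SVP, in electronic energy in the gas phase, moves the barrier, counted from the reactant at its lowest located minimum, by 0.3 kcal/mol, which counts as about the same. Going from B3LYP-D3(BJ)/def2-SVP to M06-2X/6-31G(d)//B3LYP-D3(BJ)/def2-SVP, in electronic energy in the gas phase, raises the barrier, counted from the reactant at its lowest located minimum, by 1.8 kcal/mol, and going from B3LYP-D3(BJ)/def2-SVP to PBE0-D3(BJ)/def2-TZVP//B3LYP-D3(BJ)/def2-SVP, in electronic energy in the gas phase, raises the barrier, counted from the reactant at its lowest located minimum, by 3.9 kcal/mol.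

Beyond the saddle point lie the diene and carbon monoxide. The path ends at a reaction energy of 24.6 kcal/mol in electronic energy between the minima at the two ends of the path at ωB97M-V/def2-TZVP//B3LYP-D3(BJ)/def2-SVP in the gas phase, and its companion value is a reaction energy of 28.5 kcal/mol in electronic energy between the minima at the two ends of the path at B3LYP-D3(BJ)/def2-SVP in the gas phase. The last figure is a reaction energy of 26.4 kcal/mol in electronic energy between the separate, relaxed molecules of the two sides at ωB97M-V/def2-TZVP//B3LYP-D3(BJ)/def2-SVP in the gas phase. The blind forecast of 14.0 kcal/mol for the reaction energy in electronic energy between the separate, relaxed molecules of the two sides at ωB97M-V/def2-TZVP//B3LYP-D3(BJ)/def2-SVP in the gas phase was 12.4 kcal/mol too low.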